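In `C=[C:4]([N:5]=[C:9](N)N)[NH:6]O>>C=[C:4]=[N:5][C:9](N)(N)[NH:6]O` N6-C9 is the bond to be made and N6-C4 the bond to be broken. A carbon-nitrogen bond forms, a carbon-nitrogen bond breaks, a carbon-nitrogen single bond becomes a double bond and a carbon-nitrogen double bond becomes a single bond: this step and the other members of its class, steps that start from one molecule, taken from a public data set and computed anew, share this pattern of bonds. The class takes in which changing bonds share an atom and leaves out all else in a structure; in size the members go up to 10 non-hydrogen atoms. The reactant is a neutral open-chain molecule built on two carbon centres, C4 and C9, which N5 links. C4 carries a methylene end through a double bond and has single bonds to N5 and N6. N5 is joined to C9 by a double bond, and C9 bears two amino groups besides: the unit is a guanidine. N6 is the nitrogen of a hydroxylamine unit: it bears one hydrogen and a hydroxy group, and its remaining bond goes to C4. N6 starts on C4 and ends on C9, the two atoms flanking N5. At the saddle point the reacting atoms C4, N5, C9 and N6 form a ring of four atoms. C9-N5 drops to a single bond and C4-N5 rises to a double bond. New in the product is a ketenimine unit, with two consecutive double bonds running from the methylene end through C4 to N5. C4 now bears no atom beyond the methylene carbon and N5. C9 has become a saturated carbon bearing four nitrogen atoms, N5, N6 and the two amino nitrogens. Barriers from the minimum at the reactant end of the path, in electronic energy, in the gas phase, on geometries optimised at B3LYP-D3(BJ)/def2-SVP. At B3LYP-D3(BJ)/def2-SVP this step's barrier is 56.7 kcal/mol, at ωB97M-V/def2-TZVP 54.0 kcal/mol: a move by -2.7 kcal/mol. Eight of ten of the 116 steps of its class computed alike show a move between -3.4 kcal/mol and +0.4 kcal/mol, with a median of -1.3 kcal/mol: this step lies inside that span. The class moves by -1.3 kcal/mol in the median, by less than its allowance; on a single step the median may help or not; for a next step computed alike expect the barrier at ωB97M-V/def2-TZVP within 2.1 kcal/mol of its barrier at B3LYP-D3(BJ)/def2-SVP plus the class's median: in the class itself that held for eight of ten or more of the steps. With nothing added this step's barriers at B3LYP-D3(BJ)/def2-SVP and at ωB97M-V/def2-TZVP lie 2.7 kcal/mol apart; the sum with the median, 55.4 kcal/mol, is 1.4 kcal/mol off, within the allowance. This step is one of the 116 steps counted.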